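`C[C@@]1(C(F)(F)F)C[C@@H:9]2[N:4]=[N:2][C@@:3]1(C)[N:5]=[N:8]2>>C[C@@]1(C(F)(F)F)C[CH:9]=[N:4][N:2]=[C:3]1C.[N:8]#[N:5]`

`CC1(C)C[C@H:9]2[N:4]=[N:2][C@:3]1(C)[N:5]=[N:8]2>>CC1(C)C[CH:9]=[N:4][N:2]=[C:3]1C.[N:8]#[N:5]`

The two reactions shown share their class: either one, taken from left to right as drawn, is a retro-Diels-Alder loss of dinitrogen from the bridged adduct of an azine and an alkene or allene.

The single change between the two structures is one group on one ring carbon: the trifluoromethyl member carries a trifluoromethyl group there, and the methyl member carries a methyl group in its place. On the left-hand side of each reaction stands one bridged molecule. Its bridgeheads are C3 and C9, joined by the pair N2 and N4, by the pair N5 and N8, and by two carbons. On the right-hand side stand two molecules: a six-membered ring with two nitrogens in it, and dinitrogen. The dinitrogen is made of N5 and N8; the ring holds C3, N2, N4 and C9. The bond changes are the same in both members. Two bonds break, C3-N5 and N8-C9. C3-N2 rises to a double bond, and C9-N4 rises to a double bond. N4-N2 drops to a single bond. N5-N8 rises to a triple bond. The changed group sits on the ring carbon joined to C3, on both sides of the reaction, so it stands next to an atom whose bonds change. A methylene carbon lies between that ring carbon and C9.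

In the solvent model no structure is relaxed again: reactants and products stand as optimised in the gas phase; for both members the reaction energy is taken between the separate, relaxed molecules of the two sides, right-hand side less left-hand side; what is compared throughout is the electronic reaction energy at B3LYP-D3(BJ)/def2-SVP; lower means further towards the negative; at 1.0 kcal/mol or less apart, two reaction energies are too close to call.

The reaction energies in the gas phase are -33.6 kcal/mol (the trifluoromethyl member) and -32.6 kcal/mol (the methyl member); with a difference of 1.0 kcal/mol no lower member is named.

In a conductor-like polarizable continuum model of acetonitrile the reaction energy of the trifluoromethyl member is -34.7 kcal/mol and that of the methyl member -33.4 kcal/mol; the difference comes to 1.3 kcal/mol, and the lower value belongs to the trifluoromethyl member.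

The methyl member's reaction energy less the trifluoromethyl member's equals the energy of an exchange on paper, in which the methyl member's reaction runs forwards and the trifluoromethyl member's backwards.

Putting the conductor-like model of acetonitrile in place of the gas phase shifts the trifluoromethyl member's reaction energy by -1.1 kcal/mol and the methyl member's by -0.8 kcal/mol; the difference reads +1.0 kcal/mol in the gas phase and +1.3 kcal/mol in the conductor-like model of acetonitrile and so changes by 0.3 kcal/mol.

The count for this class covers 416 pairs built from 385 reactions: one reaction energy shifts by 2.4 kcal/mol and a pair's difference by 0.3 kcal/mol (median sizes); in eight pairs out of ten the difference changes by 0.7 kcal/mol at most; for the 191 pairs that can be ranked in the gas phase, the ranking in the conductor-like model of acetonitrile is the same in 157, reversed in none and too close to call in 34; this pair was itself counted for the class.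

For a pair of the class that was not counted, take the difference in the conductor-like model of acetonitrile to be its value in the gas phase: within 0.7 kcal/mol of that value eight times out of ten; in 157 of the 191 ranked pairs the lower member stays the same; one reaction energy alone shifts by 2.4 kcal/mol in the median, at least double the 0.3 kcal/mol of a difference; the accuracy of the continuum model is not what these counts test.

This pair's own difference changes by 0.3 kcal/mol between the two settings, within the rule's 0.7 kcal/mol; no ranking can be given in the gas phase; in the conductor-like model of acetonitrile the trifluoromethyl member is the lower.

How often such an estimate holds was counted on some computed cases of the class; for further cases it may hold less often.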